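`FC(F)(F)[C:4](C(F)(F)F)=[O+:3][O-:1].C[OH:9]`

Two trifluoromethyl groups sit on C4, the carbon of the carbonyl oxide, and a methyl group sits on O9, the oxygen of methanol. As drawn: `FC(F)(F)[C:4](C(F)(F)F)=[O+:3][O-:1].C[OH:9]>>C[O:9][C:4](C(F)(F)F)(C(F)(F)F)[O:3][OH:1]`. As drawn, from left to right, this step is an addition of the O-H bond of a single water or alcohol molecule across a carbonyl oxide, computed in the gas phase.

Left side, two molecules. In the carbonyl oxide, C4 is double-bonded to O3, O3 carries the formal plus charge, and O1, joined to O3, carries the formal minus charge. Methanol is neutral, with H9 on O9. Right side, one molecule. C4 has four single bonds: to the two trifluoromethyl carbons, to O3 and to O9. O9 and its methyl group now make up a methoxy group on C4, and O3 and O1 make up a hydroperoxy group on that same carbon, with H9 at its end on O1. New bonds: C4-O9 and O1-H9. Gone: O9-H9. H9 passes from O9 to O1. C4-O3 drops to a single bond. The formal plus on O3 and the formal minus on O1 are both absent from the product as drawn.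

The energies are electronic, in the gas phase; a reaction energy is the difference between the separate, relaxed molecules of the two sides; only the level of the energy changes: the geometries are those of B3LYP-D3(BJ)/def2-SVP. At B3LYP/def2-SVP this step's reaction energy is -55.6 kcal/mol; at B3LYP-D3(BJ)/def2-SVP it is -60.3 kcal/mol; that is a shift of -4.7 kcal/mol. For this class (95 counted steps), the shift has its median at -4.5 kcal/mol; -6.9 kcal/mol to -2.8 kcal/mol holds eight of ten; this step, one of those counted, lies inside that span. For a further step in this class, the reaction energy at B3LYP-D3(BJ)/def2-SVP is estimated as the one at B3LYP/def2-SVP less 4.5 kcal/mol, usually to within 2.4 kcal/mol, that span's farthest reach from its median; the margin is on the shift between the two levels alone, not on how accurate either level is. For this step the rule yields -55.6 kcal/mol less 4.5 kcal/mol, that is -60.1 kcal/mol; the value computed at B3LYP-D3(BJ)/def2-SVP is -60.3 kcal/mol, a gap of 0.2 kcal/mol, inside the margin.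

How often such an estimate holds was counted on some computed cases of the class; for further cases it may hold less often.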